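`CC(=O)N(C)[C@@]1(C)C[C@@H:7]2[CH:4]=[CH:1][C@H:2]1[C:6](=O)[O:9]2`

A: C7 carries the ring oxygen O9 and has a methylene on one side and C4 on the other. C2 carries the carbonyl carbon C6 and sits next to the quaternary carbon, which bears a methyl group and the amide nitrogen. C4 and C1 share the double bond that links C7 to C2.

B: And the step as a whole?

A: Drawn out, it is `CC(=O)N(C)[C@@]1(C)C[C@@H:7]2[CH:4]=[CH:1][C@H:2]1[C:6](=O)[O:9]2>>O=[C:6]=[O:9].CC(=O)N(C)[C@@]1(C)C[CH:7]=[CH:4][CH:1]=[CH:2]1`.

B: So C2-C6 and C7-O9 break, and C6 leaves with O9 as carbon dioxide.

A: Yes. O9-C6 rises to a double bond. In the ring that stays behind, C1-C4 drops to a single bond, while C2-C1 and C4-C7 each rise to a double bond.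

B: What kind of step is that?

A: The step drawn here, read from left to right, is a retro-Diels-Alder loss of carbon dioxide from the bicyclic adduct of a 2-pyrone and an alkene.

B: What would one expect from the structures alone?

A: The forecaster reasoned that the carbon-oxygen bond at C7 would be the weaker of the two and would stretch first. It expected the carbon-carbon bond at C2 to break somewhat later along one saddle with no intermediate.

B: And the height and place of that saddle?

A: The forecaster thought the amide and methyl groups beside C2 would ease the transition state a bit. It reasoned that both partial bonds would be stretched and that the new double bonds would be incomplete, so the transition state should sit midway between the two ends.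

B: Then let us walk the path.

A: Barriers are counted from the minimum at the reactant end of the path; unless something else is named they are given in electronic energy, in the gas phase, at B3LYP-D3(BJ)/def2-SVP. Bond orders are Wiberg bond orders in the IAO basis and charges are IAO charges.

B: Where do C2-C6 and C7-O9 stand on the climb?

A: 24% into the stretch of the path in which the bonds change, the electronic energy at B3LYP-D3(BJ)/def2-SVP in the gas phase stands at 21.1 kcal/mol above the minimum at the reactant end of the path; C2-C6 is 1.58 Å long (bond order 0.87), C7-O9 is 1.91 Å long (0.60).

B: Where does the transition state lie?

A: The transition state comes at 52% of the stretch of the path in which the bonds change. The blind forecast that the transition state would be central holds: judged by how far the bond changes have come, the transition state is central.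

B: How high is that saddle?

A: The calculation gives a barrier of 30.7 kcal/mol in electronic energy above the minimum at the reactant end of the path at B3LYP-D3(BJ)/def2-SVP in the gas phase. Beside it stands a barrier of 37.6 kcal/mol in electronic energy above the minimum at the reactant end of the path at ωB97M-V/def2-TZVP//B3LYP-D3(BJ)/def2-SVP in the gas phase. The blind forecast of 32.0 kcal/mol for the barrier in electronic energy above the minimum at the reactant end of the path at B3LYP-D3(BJ)/def2-SVP in the gas phase lies 1.3 kcal/mol over the calculated value and counts as a hit.

B: Do the two bonds change together or one after the other?

A: The blind forecast that C7-O9 would change before C2-C6 along the path holds: along the path C7-O9 changes before C2-C6. C7-O9 is half changed at 37% of the stretch of the path in which the bonds change, and C2-C6 is half changed at 60% of that stretch. The blind forecast that the path would run in one stage holds: along the path the bonds change in one stage.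

B: And C2-C6 and C7-O9 past the saddle?

A: 75% into the stretch of the path in which the bonds change, the electronic energy at B3LYP-D3(BJ)/def2-SVP in the gas phase stands at 23.3 kcal/mol above the minimum at the reactant end of the path; C2-C6 is 2.08 Å long (bond order 0.26), C7-O9 is 2.40 Å long (0.06). At 75% of that stretch the path is not yet at its end: the energy there lies 29.1 kcal/mol above the minimum at the product end of the path. The step has a reaction energy in electronic energy between the minima at the two ends of the path at B3LYP-D3(BJ)/def2-SVP in the gas phase that comes to -5.8 kcal/mol.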